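Which bonds change in the step `C[C-:9](C)[NH+:3]=[CH2:2].C[CH3:1]>>C[CH:9](C)[NH:3][CH2:2][CH2:1]C`, and what correction does its barrier carry?

In `[CH2:2]=[NH+:3][C-:9](C)C` C9 bears two methyl groups and a formal negative charge. Its neighbour N3 bears one hydrogen and a formal positive charge, and a double bond joins N3 to C2, a methylene end. In ethane, `C[CH3:1]`, C1 bears a methyl group, two hydrogens and H1.

The steps of one class all share one pattern of changing bonds between the same elements; in this step a carbon-carbon bond forms, a carbon-hydrogen bond forms, a carbon-hydrogen bond breaks and a carbon-nitrogen double bond becomes a single bond; the members are steps that start from two molecules, taken from a public data set and computed anew. Membership goes by the changing bonds and by which of them share an atom, not by what else the molecules bear; the largest member has 9 non-hydrogen atoms.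

Three of the reacting atoms lie in the chain C9, N3, C2 of `[CH2:2]=[NH+:3][C-:9](C)C`, and ethane supplies the other two, C1 and H1. Two bonds form and one breaks. C1-H1 breaks, and C9-H1 forms. The new bond C2-C1 joins the methylene end to the carbon of ethane that has lost H1. In the same step C2-N3 drops to a single bond. At the saddle point C9, N3, C2, C1 and H1 form a ring of five atoms. The product `C[CH2:1][CH2:2][NH:3][CH:9](C)C` is an uncharged amine: C9 now bears the former H1, and N3 now bears a propyl group, built on the new C2-C1 bond, beside its one hydrogen and an isopropyl group with C9 at its centre.

Measured from the separated molecules, the two barriers share one level, B3LYP-D3(BJ)/def2-SVP, which also gave geometries and harmonic frequencies; each gas counts as ideal, 1 atm, 298.15 K; in this class two molecules meet at the saddle point. A free energy of activation holds more than the electronic barrier: the changes in zero-point energy and thermal enthalpy, and the entropy change times minus the temperature. This step has an electronic barrier of 35.8 kcal/mol; in free energy it stands at 45.8 kcal/mol: a correction of +10.0 kcal/mol. By itself the entropy term is +11.5 kcal/mol: two molecules that moved freely are one unit at the saddle point, and that motion is now vibration. Counted over 47 of the class's steps, the correction has a median of +9.7 kcal/mol; the middle four fifths reach from +8.0 kcal/mol to +11.7 kcal/mol; the step told here lies inside that range. To estimate a further step of this class, add 9.7 kcal/mol to its electronic barrier and expect to be within 2.0 kcal/mol, as for at least four in five counted steps. The rule's answer for this step is 45.5 kcal/mol, the calculated barrier 45.8 kcal/mol; they part by 0.3 kcal/mol: inside the margin.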